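`C[C:5]1=[C:4](C2CCC2)[CH2:8][S:6](=O)(=O)[CH2:9]1`

The reactant is a five-membered ring in which S6, carrying two oxygens, stands between the methylene carbons C8 and C9. C8 is bonded to C4 and C9 to C5, and C4 and C5 share the ring double bond. C4 bears a cyclobutyl group and C5 a methyl group, while C8 and C9 carry only hydrogens. The step as drawn is `C[C:5]1=[C:4](C2CCC2)[CH2:8][S:6](=O)(=O)[CH2:9]1>>C[C:5]([C:4](C1CCC1)=[CH2:8])=[CH2:9].O=[S:6]=O`.

The step drawn here, read from left to right, is a cheletropic loss of sulfur dioxide from a 3-sulfolene to a diene.

C8-S6 and C9-S6 break. C8-C4 rises to a double bond, C5-C9 rises to a double bond, and C4-C5 drops to a single bond. From the structures one would expect the two carbon-sulfur bonds to stretch in one motion. The forecaster reasoned that the new pi bonds would form only partially at the transition state. The forecaster argued that the methyl and cyclobutyl groups would donate weakly into the developing pi system. It expected these groups to lower the barrier relative to the parent ring. The forecaster pictured two carbon-sulfur single bonds and one carbon-carbon pi bond on the left and two conjugated pi bonds plus free sulfur dioxide on the right. It concluded that the fragmentation should be uphill in pure electronic energy.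

One convention governs what follows: unless something else is named, an energy here is an electronic energy at ωB97M-V/def2-TZVP on geometries from B3LYP-D3(BJ)/def2-SVP in the gas phase, and a barrier is counted from the reactant at its lowest located minimum. For the saddle point of this step, the calculation finds a barrier in electronic energy above the reactant at its lowest located minimum at ωB97M-V/def2-TZVP//B3LYP-D3(BJ)/def2-SVP in the gas phase that comes to 36.0 kcal/mol. The blind forecast of 33.0 kcal/mol for the barrier in electronic energy above the reactant at its lowest located minimum at ωB97M-V/def2-TZVP//B3LYP-D3(BJ)/def2-SVP in the gas phase was 3.0 kcal/mol too low.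

Zero-point energy is the first correction, and with it the step has a barrier in electronic energy with zero-point energy above the reactant at its lowest located minimum at ωB97M-V/def2-TZVP//B3LYP-D3(BJ)/def2-SVP in the gas phase that comes to 34.2 kcal/mol. Enthalpy comes next, with a barrier in enthalpy above the reactant at its lowest located minimum at ωB97M-V/def2-TZVP//B3LYP-D3(BJ)/def2-SVP in the gas phase that comes to 34.4 kcal/mol. Harmonic free energy then brings a barrier in free energy (harmonic, 1 atm) above the reactant at its lowest located minimum at ωB97M-V/def2-TZVP//B3LYP-D3(BJ)/def2-SVP in the gas phase that comes to 34.1 kcal/mol. Within one level, going from electronic energy to free energy (harmonic, 1 atm) at B3LYP-D3(BJ)/def2-SVP in the gas phase lowers the barrier, counted from the reactant at its lowest located minimum, by 1.9 kcal/mol. Treating the low modes after Grimme yields a barrier in free energy (low modes after Grimme, 1 atm) above the reactant at its lowest located minimum at ωB97M-V/def2-TZVP//B3LYP-D3(BJ)/def2-SVP in the gas phase that comes to 34.0 kcal/mol.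

The standard state of a free energy is the reference pressure or concentration assigned to each gaseous or dissolved species. On the molar scale the harmonic treatment shows a barrier in free energy (harmonic, 1 M) above the reactant at its lowest located minimum at ωB97M-V/def2-TZVP//B3LYP-D3(BJ)/def2-SVP in the gas phase that comes to 34.1 kcal/mol, and the low-mode treatment shows a barrier in free energy (low modes after Grimme, 1 M) above the reactant at its lowest located minimum at ωB97M-V/def2-TZVP//B3LYP-D3(BJ)/def2-SVP in the gas phase that comes to 34.0 kcal/mol.

The path ends with a reaction energy of 14.3 kcal/mol in electronic energy between the minima at the two ends of the path at ωB97M-V/def2-TZVP//B3LYP-D3(BJ)/def2-SVP in the gas phase. The geometry level has a reaction energy of 1.3 kcal/mol in electronic energy between the minima at the two ends of the path at B3LYP-D3(BJ)/def2-SVP in the gas phase. The step closes on a reaction energy of 19.4 kcal/mol in electronic energy between the separate, relaxed molecules of the two sides at ωB97M-V/def2-TZVP//B3LYP-D3(BJ)/def2-SVP in the gas phase. The blind forecast of 15.0 kcal/mol for the reaction energy in electronic energy between the separate, relaxed molecules of the two sides at ωB97M-V/def2-TZVP//B3LYP-D3(BJ)/def2-SVP in the gas phase was 4.4 kcal/mol too low.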